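I start with what is drawn. The reactant is `[H]/[N:3]=[C:7](\O)[C:2](C)(C)[O:4][CH3:9]`. C2 is a carbon with four heavy neighbours: two methyl groups, the ether oxygen O4 and the carbon C7. C7 bears a hydroxyl group and is doubly bonded to N3, which holds one hydrogen. On the other side of O4 sits the methyl carbon C9, and H9 is one of its hydrogens.

Now the products, `C[C:2](C)=[C:7](O)[NH2:3]` and `[O:4]=[CH2:9]`. H9 ends up on nitrogen. So N3-H9 forms and C9-H9 breaks. The ether link C2-O4 breaks, and that sets the small fragment free. C9-O4 rises to a double bond, which gives the carbonyl fragment. C2-C7 rises to a double bond. C7-N3 drops to a single bond, and N3 becomes an amino nitrogen.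

I walk round the reacting atoms: N3, C7, C2, O4, C9, H9, and back to N3. At the saddle point they form a ring of six atoms. That ring belongs to the saddle point alone.

The saddle point and the minima on both sides of it were optimised at B3LYP-D3(BJ)/def2-SVP. Every other level is a single point on those structures.

What is open? How high is the barrier at the level of the geometries? What do the other levels give for the same set of structures? What does the dispersion term do here?

One convention before any energy: energies are given in electronic energy at B3LYP-D3(BJ)/def2-SVP in the gas phase, unless something else is named, and a barrier is counted from the minimum at the reactant end of the path.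

I take the barriers in the order of the names of the levels: with the saddle point and the minima on both sides kept as optimised at B3LYP-D3(BJ)/def2-SVP, the barrier in electronic energy above the minimum at the reactant end of the path in the gas phase comes to 52.7 kcal/mol at B3LYP-D3(BJ)/def2-SVP, 53.1 kcal/mol at B3LYP/def2-SVP and 62.0 kcal/mol at ωB97M-V/def2-TZVP.

The reaction energies get their own look. The level of the geometries yields a reaction energy of 19.4 kcal/mol in electronic energy between the minima at the two ends of the path at B3LYP-D3(BJ)/def2-SVP in the gas phase. Next stands a reaction energy of 19.6 kcal/mol in electronic energy between the minima at the two ends of the path at B3LYP/def2-SVP//B3LYP-D3(BJ)/def2-SVP in the gas phase. The third level returns a reaction energy of 22.0 kcal/mol in electronic energy between the minima at the two ends of the path at ωB97M-V/def2-TZVP//B3LYP-D3(BJ)/def2-SVP in the gas phase.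

Now the shifts against the level of the geometries. As for the dispersion term, at B3LYP-D3(BJ)/def2-SVP, in electronic energy, the D3(BJ) dispersion term moves the barrier, counted from the minimum at the reactant end of the path, by 0.4 kcal/mol, which counts as about the same. As for the third level, going from B3LYP-D3(BJ)/def2-SVP to ωB97M-V/def2-TZVP//B3LYP-D3(BJ)/def2-SVP, in electronic energy in the gas phase, raises the barrier, counted from the minimum at the reactant end of the path, by 9.3 kcal/mol.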